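The step is drawn as `O=[N+]([O-])c1cccc(/[C:9]([CH:6]=[CH2:1])=[CH:8]/[CH:3]=[C:2]=O)c1>>O=[N+]([O-])c1cccc([C:9]2=[CH:6][CH2:1][C:2](=O)[CH:3]=[CH:8]2)c1`. C9 carries a benzene ring with a nitro group meta to the point of attachment, and the same carbon carries a vinyl group made of C6 and C1. C2 carries the ketene oxygen. C3, C8 and C6 each carry one hydrogen, and C1 carries two.

The step drawn here, read from left to right, is a six-electron ring closure of a dienylketene to a cyclohexa-2,4-dienone.

What does the reactant look like as a chain? Six carbons run in an open line: C1, C6, C9, C8, C3, C2. One end is the methylene end C1, and the other is the ketene carbon C2. Double bonds join C1 to C6, C9 to C8 and C3 to C2, and C2 has a further double bond to oxygen. As drawn, C6 and C3 stand cis across the double bond between C9 and C8, and the aryl ring stands trans to C3.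

Which bonds must change? The two ends of the chain join, so C2-C1 forms. It is the one new bond between atoms, and no bond breaks. The other five carbon-carbon links of the chain stay in place and change their order. C2-C3 drops to a single bond, and so do C8-C9 and C6-C1. C3-C8 rises to a double bond, and C9-C6 does too.

Does anything change outside the chain? The bonds of the benzene ring and the nitro group stand on neither side of the list. The carbon-oxygen double bond at C2 is drawn on both sides.

What is new in the product? It has a six-membered carbocycle, closed by C2-C1. C1 is now a ring methylene, C2 is a ring ketone carbon, and C9 bears the aryl ring as a ring member.

Both barriers count from the minimum at the reactant end of the path, at B3LYP-D3(BJ)/def2-SVP, with geometries and harmonic frequencies of that level, as an ideal gas at 298.15 K and 1 atm; in this class one molecule passes through the saddle point. Added here are the changes in zero-point energy and thermal enthalpy and the entropy term, which is minus the temperature times the change in entropy. This reaction's barrier: 7.0 kcal/mol in electronic energy, 8.1 kcal/mol in free energy; the correction is +1.1 kcal/mol. One molecule keeps its translation and nearly all its rotation: the entropy term alone comes to +2.0 kcal/mol. 53 reactions counted for the class: a median correction of +1.0 kcal/mol, four in five between +0.6 kcal/mol and +1.2 kcal/mol; here it lies inside that range. A margin of 0.4 kcal/mol around the electronic barrier plus 1.0 kcal/mol took in at least four in five of these reactions: keep it for a further reaction. Here: 8.0 kcal/mol by the sum, 8.1 kcal/mol by the calculation: 0.1 kcal/mol apart, inside the margin.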